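`C/[N:4]=[N+:6](\C)[N-:1]C(=O)C(F)(F)F.C1CC1[CH:9]=[CH2:2]>>C[N:4]1[N:6](C)[N:1](C(=O)C(F)(F)F)[CH2:2][C@H:9]1C1CC1`

`C/[N:4]=[N+:6](\C)[N-:1]C(=O)C(F)(F)F.C[Se][CH:9]=[CH2:2]>>C[Se][C@H:9]1[N:4](C)[N:6](C)[N:1](C(=O)C(F)(F)F)[CH2:2]1`

The two reactions shown share their class: either one, taken from left to right as drawn, is a 1,3-dipolar cycloaddition of an azimine to an alkene.

The single change between the two structures is one group: the cyclopropyl member has a cyclopropyl group where the methylseleno member has a methylseleno group. The left-hand side of each reaction holds two separate molecules. One is the azimine, an open chain of the three nitrogen atoms N4, N6 and N1, with a methyl group on N4, a methyl group on N6 and a trifluoroacetyl group on N1; N6 carries a formal positive charge and N1 a formal negative charge. The other is the alkene, with C9 as its substituted end and C2 as its methylene end. The right-hand side of each reaction holds one molecule, a saturated five-membered ring of the atoms N4, N6, N1, C2 and C9, with no formal charges. Two bonds form, N4-C9 and N1-C2. N4-N6 drops to a single bond, and C9-C2 drops to a single bond. The changed group sits directly on C9, an atom whose bonds change: on the left-hand side C9 is an alkene carbon, and on the right-hand side it is a ring carbon bonded to N4 and C2. In the methylseleno member selenium is the atom attached to C9; in the cyclopropyl member a carbon of the three-membered ring is.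

Both reaction energies are defined alike: the difference between the separate, relaxed molecules of the two sides, with the left-hand side subtracted; the structures of reactants and products were optimised once, at B3LYP-D3(BJ)/def2-SVP, and their harmonic frequencies come from that level too; the four reaction energies are computed at B3LYP-D3(BJ)/def2-SVP for the gas phase; two reaction energies within 1.0 kcal/mol of each other are too close to call; otherwise the more negative one is named as the lower; the conditions behind a free energy are an ideal gas at 1 atm for each molecule, and 298.15 K; two molecules end as one in both reactions: translation and rotation are given up for vibration, a loss of entropy that the free energy counts and the electronic energy does not.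

In electronic energy the cyclopropyl member shows a reaction energy of -42.8 kcal/mol, the methylseleno member one of -42.9 kcal/mol, 0.1 kcal/mol from each other: no lower member is named.

Taken in free energy, the reaction energy is -23.4 kcal/mol in the cyclopropyl member's case and -25.1 kcal/mol in the methylseleno member's; the difference comes to 1.7 kcal/mol, and the lower value belongs to the methylseleno member.

The difference, the methylseleno member's reaction energy less the cyclopropyl member's, is what a formal exchange would cost or give: the methylseleno member's reaction forwards together with the cyclopropyl member's backwards.

Between electronic energy and free energy the shifts in reaction energy are +19.4 kcal/mol for the cyclopropyl member, +17.8 kcal/mol for the methylseleno member; the difference between the two changes by 1.6 kcal/mol, from -0.1 kcal/mol to -1.7 kcal/mol.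

Within the class (289 counted pairs from 214 reactions), a pair's difference changes by a median of 0.6 kcal/mol, against 19.2 kcal/mol for a reaction energy alone, both as sizes; in eight pairs out of ten the change is 1.0 kcal/mol or less; of 224 pairs with a lower member in electronic energy, that member is still the lower in free energy in 208, the other one in none, and the call is too close in 16; the pairs counted for the class include this pair.

On a further pair from this class, carry the difference in electronic energy over unchanged; eight times out of ten the difference in free energy lies within 1.0 kcal/mol of that; the lower member stays the lower in 208 of 224 pairs that can be ranked; for a single reaction energy the median shift is 19.2 kcal/mol: at least twice a difference's 0.6 kcal/mol; what is measured is the change of the kind of energy, not the error of the harmonic treatment.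

Carried over unchanged, this pair's difference would be off by 1.6 kcal/mol, outside the 1.0 kcal/mol allowed; the call is too close in electronic energy; in free energy the lower reaction energy belongs to the methylseleno member.

How often such an estimate holds was counted on some computed cases of the class; for further cases it may hold less often.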